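Start with what you can read off the drawing: `C[CH2:3]O.C/[CH:4]=[NH+:5]\[O-:8]>>C[CH:4]([NH:5][OH:8])[CH:3](C)O`. What sits on C3? A methyl group, a hydroxyl group, a hydrogen and the named hydrogen H3. And on C4? A methyl group and a hydrogen, and a double bond joins C4 to N5. N5 carries a hydrogen, O8 and the positive formal charge, while O8 carries the negative formal charge.

Now look at the product. C3 and C4 are joined, O8 carries the former H3, and both formal charges are gone. The hydroxyl group on C3 is still in place. Which bonds have to change? C3-C4 forms, O8-H3 forms, C3-H3 breaks and C4-N5 drops to a single bond, all in the same step.

You now need a saddle point for this step. It was optimised at B3LYP-D3(BJ)/def2-SVP, and so were the minima on both sides. Every other level you meet here is a single point on those geometries. The level is B3LYP-D3(BJ)/def2-SVP in the gas phase and the energies are given in electronic energy, unless something else is named; a barrier is counted from the separated molecules.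

So three questions are open. How high is this barrier? What does the dispersion term do to it? And how far does the number differ from level to level?

Take the shifts ahead of the barriers, beginning with the dispersion term, which belongs to the geometry's own level: at B3LYP-D3(BJ)/def2-SVP, in electronic energy, the D3(BJ) dispersion term lowers the barrier, counted from the separated molecules, by 6.1 kcal/mol. Now turn to the next level: set against B3LYP-D3(BJ)/def2-SVP, M06-2X/def2-TZVP//B3LYP-D3(BJ)/def2-SVP raises the barrier, counted from the separated molecules, by 4.5 kcal/mol, both in electronic energy in the gas phase. And the remaining level? Set against B3LYP-D3(BJ)/def2-SVP, ωB97M-V/def2-TZVP//B3LYP-D3(BJ)/def2-SVP raises the barrier, counted from the separated molecules, by 4.5 kcal/mol, both in electronic energy in the gas phase.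

With the shifts in hand, you can go through the barriers themselves, in the same order of levels. For the level of the geometry, the calculation gives a barrier of 41.4 kcal/mol in electronic energy above the separated molecules at B3LYP-D3(BJ)/def2-SVP in the gas phase. Next comes a barrier of 47.6 kcal/mol in electronic energy above the separated molecules at B3LYP/def2-SVP//B3LYP-D3(BJ)/def2-SVP in the gas phase. Then you have a barrier of 45.9 kcal/mol in electronic energy above the separated molecules at M06-2X/def2-TZVP//B3LYP-D3(BJ)/def2-SVP in the gas phase. The list closes with a barrier of 45.9 kcal/mol in electronic energy above the separated molecules at ωB97M-V/def2-TZVP//B3LYP-D3(BJ)/def2-SVP in the gas phase.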